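For the step `C[C:7]1=[CH:8][CH2:4][S:1](=O)(=O)[CH2:10][CH:5]=[C:9]1c1ccco1>>C/[C:7]([CH:8]=[CH2:4])=[C:9](\c1ccco1)[CH:5]=[CH2:10].O=[S:1]=O`, how far apart do the barriers from two kinds of calculation lie, and what is to be allowed for on a next step of its class?

The bonds to be broken are C4-S1 and C10-S1, both at the sulfur atom S1, and the drawing asks for no new bond between atoms that start unbonded. As drawn, from left to right, this step is a cheletropic loss of sulfur dioxide from a 2,7-dihydrothiepine 1,1-dioxide to a hexa-1,3,5-triene whose middle double bond is cis along the chain. In the triene that forms, the chain runs cis through the middle double bond, so the two other groups on that bond, one of them a methyl group, stand cis to each other; whether the bond is labelled E or Z depends only on the priority ranks of its groups.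

The reactant `C[C:7]1=[CH:8][CH2:4][S:1](=O)(=O)[CH2:10][CH:5]=[C:9]1c1ccco1` is a seven-membered ring that runs S1, C4, C8, C7, C9, C5, C10 and back to S1. S1 carries two oxygens by double bonds and is flanked by the methylene carbons C4 and C10, each with two hydrogens. The ring's two double bonds are C8-C7 and C9-C5, joined through the single bond C7-C9. C8 and C5 each bear one hydrogen. C7 carries a methyl group, and C9 carries a furan ring through the furan carbon next to its oxygen. In the same step, C4-C8 rises to a double bond, C7-C9 rises to a double bond and C5-C10 rises to a double bond, while C8-C7 drops to a single bond and C9-C5 drops to a single bond. The open-chain triene `[CH2:4]=[CH:8]/[C:7](C)=[C:9](\[CH:5]=[CH2:10])c1ccco1` has C4 and C10 as its two methylene ends, and S1 leaves with its two oxygens as `O=S=O`.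

On geometries from B3LYP-D3(BJ)/def2-SVP throughout: electronic energies in the gas phase, with barriers from the reactant at its lowest located minimum. At B3LYP-D3(BJ)/def2-SVP this step's barrier is 21.7 kcal/mol, at ωB97M-V/def2-TZVP 39.5 kcal/mol: a move by +17.8 kcal/mol. Among the 109 steps of its class computed alike the median move is +16.9 kcal/mol; between +16.1 kcal/mol and +17.3 kcal/mol lie eight of ten: this step lies over the upper end of that span. The barrier at ωB97M-V/def2-TZVP of a next step computed alike is estimated by its barrier at B3LYP-D3(BJ)/def2-SVP with the class's median added, give or take 0.8 kcal/mol: the sum lay that near in eight of ten or more of the steps counted. If nothing is added, this step's barrier at B3LYP-D3(BJ)/def2-SVP is 17.8 kcal/mol off the one at ωB97M-V/def2-TZVP; adding the median gives 38.6 kcal/mol and leaves 0.9 kcal/mol: outside the allowance. This step is itself among the 109 steps counted.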